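`CC[C:5](C)=[N+:1]=[N-:3].C/[CH:8]=[CH:9]\CC#N`

Let us begin with the ring of five atoms in which the bonds change: C5, N1, N3, C9 and C8. Here is the reaction on the board, with those atoms labelled: `CC[C:5](C)=[N+:1]=[N-:3].C/[CH:8]=[CH:9]\CC#N>>CC[C@@:5]1(C)[N:1]=[N:3][C@H:9](CC#N)[C@@H:8]1C`. The step drawn here, read from left to right, is a 1,3-dipolar cycloaddition of a diazo compound to an alkene.

We take the two partners one at a time. In the diazo compound, C5 carries a methyl group and an ethyl group and is double-bonded to N1. N1 bears the formal positive charge and is joined to N3, which bears the formal negative charge. In the alkene, C8 carries a methyl group, C9 carries a methylene that ends in the cyano group, and a double bond joins C8 and C9.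

Now we read across the arrow. C5 is bonded to C8 on the right-hand side, and N3 is bonded to C9, so two bonds form: C5-C8 and N3-C9. C5-N1 drops to a single bond, and C8-C9 drops to a single bond. The product is a five-membered ring holding two adjacent nitrogens and three carbons, and the formal charges of the diazo group are gone from it. C5, C8 and C9 are stereocentres as drawn.

We walk the path from the reactant end toward the product end, and we take the open matters as they come. Where does the transition state lie? The transition state lies at 40% of the stretch of the path in which the bonds change.

Before any height goes on the board, we fix our convention: unless something else is named, an energy here is an electronic energy at B3LYP-D3(BJ)/def2-SVP in the gas phase and a barrier is counted from the complex of the two partners. How high is the transition state? The calculation gives a barrier that comes to 14.7 kcal/mol in electronic energy above the complex of the two partners at B3LYP-D3(BJ)/def2-SVP in the gas phase. Beside it stands a barrier that comes to 16.4 kcal/mol in electronic energy above the complex of the two partners at ωB97M-V/def2-TZVP//B3LYP-D3(BJ)/def2-SVP in the gas phase.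

For the bonds we agree on one thing as well: bond orders are Wiberg bond orders in the IAO basis. How far have the bond changes come at the transition state? Judged by how far the bond changes have come at the transition state, 33% on average (under 40% early, over 60% late), the transition state is early; the per cent of the stretch says where it lies on the way, which is another measure. Along the path the bonds change in one stage.

Our eyes now go to the atom pairs C5, C8 and N3, C9: at 50% of the stretch of the path in which the bonds change, the electronic energy at B3LYP-D3(BJ)/def2-SVP in the gas phase is 13.3 kcal/mol above the complex of the two partners, with C5-C8 at 2.14 Å (bond order 0.49), N3-C9 at 2.17 Å (0.43). Staying with C5-C8 and N3-C9, at 99% of that stretch the energy is -21.6 kcal/mol, with C5-C8 at 1.64 Å (bond order 0.93), N3-C9 at 1.63 Å (0.90). The path goes on beyond the point at 99% of that stretch: the energy there is still 6.2 kcal/mol above the minimum at the product end of the path. For the step as drawn, the calculation has a reaction energy of -27.8 kcal/mol in electronic energy between the minima at the two ends of the path at B3LYP-D3(BJ)/def2-SVP in the gas phase. On the same geometries the more reliable ωB97M-V/def2-TZVP gives this step a reaction energy of -36.2 kcal/mol.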